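`C[Si-:8](C)[S@H+:9]CCC1CCC1`

A: Look at the silicon first. Si8 holds two methyl groups and carries a formal negative charge. Its neighbour S9 carries a formal positive charge, the hydrogen H9 and a chain of two methylene groups. That chain ends in a four-membered carbon ring.

B: Write the step out.

A: As drawn, it is `C[Si-:8](C)[S@H+:9]CCC1CCC1>>C[SiH:8](C)[S:9]CCC1CCC1`.

B: As drawn, from left to right, this step is a shift of a hydrogen from sulfur to silicon in the Lewis adduct of a silylene with a single thiol molecule, the second half of the insertion into the S-H bond, computed in the gas phase.

A: Then Si8-H9 forms and S9-H9 breaks. H9 travels between two atoms that are already bonded to each other, and both formal charges are gone in the product.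

B: Three things are open, then. How high is the saddle point between these two structures? From which starting point is that height counted? How far does the number move when the level of theory is changed on the same geometries?

A: We need the terms of the count first: the level is ωB97M-V/def2-TZVP//B3LYP-D3(BJ)/def2-SVP in the gas phase, the energies are given in electronic energy and a barrier is counted from the reactant at its lowest located minimum, unless something else is named.

B: And the height?

A: The calculation finds a 12.5 kcal/mol barrier above the reactant at its lowest located minimum, in electronic energy at ωB97M-V/def2-TZVP//B3LYP-D3(BJ)/def2-SVP in the gas phase.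

B: The drawn reactant is one molecule. What about the minimum at the reactant end of the path as a starting point of its own?

A: From that minimum, the step has a 12.5 kcal/mol barrier above the minimum at the reactant end of the path, in electronic energy at ωB97M-V/def2-TZVP//B3LYP-D3(BJ)/def2-SVP in the gas phase.

B: Now keep the geometries and change the level. What does each one give?

A: On the geometries optimised at B3LYP-D3(BJ)/def2-SVP, the saddle point's and those of the minima on both sides, the barrier in electronic energy above the reactant at its lowest located minimum in the gas phase comes to 9.1 kcal/mol at B3LYP-D3(BJ)/def2-SVP, 9.6 kcal/mol at B3LYP-D3(BJ)/def2-TZVP, 10.5 kcal/mol at ωB97X-D/def2-SVP, 10.7 kcal/mol at ωB97X-D/def2-TZVP and 12.5 kcal/mol at ωB97M-V/def2-TZVP.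

B: Take the level of the geometries as the reference. What is the first shift?

A: Set against B3LYP-D3(BJ)/def2-SVP, B3LYP-D3(BJ)/def2-TZVP//B3LYP-D3(BJ)/def2-SVP moves the barrier, counted from the reactant at its lowest located minimum, by 0.5 kcal/mol: the two values count as about the same; both barriers are in electronic energy in the gas phase.

B: The second?

A: Set against B3LYP-D3(BJ)/def2-SVP, ωB97X-D/def2-SVP//B3LYP-D3(BJ)/def2-SVP raises the barrier, counted from the reactant at its lowest located minimum, by 1.4 kcal/mol; both barriers are in electronic energy in the gas phase.

B: And the third?

A: Set against B3LYP-D3(BJ)/def2-SVP, ωB97X-D/def2-TZVP//B3LYP-D3(BJ)/def2-SVP raises the barrier, counted from the reactant at its lowest located minimum, by 1.6 kcal/mol; both barriers are in electronic energy in the gas phase.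

B: Where does the step lead?

A: It leads to `C[SiH:8](C)[S:9]CCC1CCC1`, in which Si8 holds the former H9, the two methyl groups and S9, with no formal charge left on either atom.

B: What energy goes with that step?

A: The step has a reaction energy that comes to -53.5 kcal/mol between the minima at the two ends of the path, in electronic energy at B3LYP-D3(BJ)/def2-SVP in the gas phase. It also has a reaction energy that comes to -55.3 kcal/mol between the minima at the two ends of the path, in electronic energy at ωB97M-V/def2-TZVP//B3LYP-D3(BJ)/def2-SVP in the gas phase.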